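A: How high does this step climb?

B: First the drawing: `[Au+:3]<-1(<-[C:5](c2c([NH2:2])nc(Oc3ccc(cc3)Oc3ccc(cc3)Cl)nc2)#[C:4]1C)<-[P:1](C)(C)C>>[Au:3](<-[P:1](C)(C)C)[C:5]1c2c(nc(Oc3ccc(Oc4ccc(cc4)Cl)cc3)nc2)[NH2+:2][C:4]=1C`

B: The neural network potential OrbMol v2 gave both geometries and energies.

A: I read a pyrimidine ring with an amino group, N2, on one carbon and the alkyne, through C5, on the neighbouring carbon. C4, the other alkyne carbon, bears a methyl group. On the far side of the pyrimidine, an oxygen links a benzene ring, and a second oxygen links that ring to a chlorinated benzene ring.

B: What happens here is the attack of an ortho heteroatom on an aryl alkyne bound to gold.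

A: What sits on the metal?

B: The ligands on Au3 at the start include trimethylphosphine. Au3 also holds C5 and C4 side-on, and P1 carries the phosphine's bond to gold.

A: What charge does the whole carry?

B: The system carries one positive charge overall, and no counterion was included.

A: Which atoms move?

B: As the drawing has it, C4-N2 forms, and Au3-C4 breaks. In the end drawing, Au3 is bonded to C5 and P1 alone. N2 keeps its hydrogens, bears the positive charge and joins C4 in a fresh ring fused to the pyrimidine. C5 and C4 stay bonded, and C4 keeps its methyl group.

A: Does the gold sit evenly on the alkyne, and where does it go?

B: Au3-C4 runs from 2.25 Å at the outset to 2.78 Å at the top and to 3.06 Å at the finish. At the outset Au3-C5 is 2.35 Å, at the top 2.11 Å, at the finish 2.07 Å.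

A: How far has N2 come?

B: C4-N2 is 2.25 Å at the top and 1.52 Å at the finish.

A: What happens to the alkyne itself?

B: At the outset C5-C4 is 1.23 Å, at the top 1.26 Å, at the finish 1.34 Å. The angle Au3-C5-C4 goes from 70° at the outset to 109° at the top and to 127° at the finish.

A: Does P1 stay in line with Au3 and C5?

B: The angle P1-Au3-C5 runs from 177° at the top to 179° at the finish.

A: Now back to my question. How high is it?

B: OrbMol v2 approximates ωB97M-V/def2-TZVPD; a small network taught at this level on similar steps corrected its electronic energies. Zero-point energy is left out of the electronic energies. Gas-phase electronic energy is meant, counted from the starting minimum, save where noted. The step crosses a saddle point 20.4 kcal/mol above the start in electronic energy. One initial conformer underlies the barrier.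

A: Where does the end lie?

B: The end lies 1.1 kcal/mol above the start in electronic energy. That end faces 19.3 kcal/mol in electronic energy for the reverse step.

A: What do heat and entropy add?

B: Thermal terms were taken from the potential without the correction. They give a free energy barrier of 21.3 kcal/mol at 298 K and one atmosphere (low modes after Grimme). In free energy at 298 K, the end minus the start is 5.5 kcal/mol.

A: What about the rest of the cycle?

B: Only this one step of the cycle was computed.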